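`O=[c:4]1[o:1][c:6](-c2ccc(Cl)cc2)[n:8][s:2]1>>O=[C:4]=[O:1].Clc1ccc([C:6]#[N+:8][S-:2])cc1`

`O=[c:4]1[o:1][c:6](C(F)F)[n:8][s:2]1>>O=[C:4]=[O:1].FC(F)[C:6]#[N+:8][S-:2]`

The two reactions drawn here belong to one class: read from left to right, each is a loss of carbon dioxide from a 1,3,4-oxathiazol-2-one to a nitrile sulfide.

One group differs between the two structures, the substituent on C6. The 4-chlorophenyl member carries a phenyl ring there, with chlorine para to the attachment point, and the difluoromethyl member carries a carbon bearing two fluorines and one hydrogen. The rest of both drawings is identical.

Each reactant is a five-membered ring holding two carbons, one oxygen, one sulfur and one nitrogen. Going round it: O1, C4, S2, N8, C6, and back to O1. C4 is the carbonyl carbon, with an exocyclic oxygen on it, and it sits between O1 and S2. C6 sits between O1 and N8.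

In both members C6-O1 breaks and S2-C4 breaks, which opens the ring at two places. No new bond joins atoms that were apart in the reactant. The changed group is attached directly to C6, an atom at one end of a breaking bond.

C4 leaves with O1 and the exocyclic oxygen as carbon dioxide. The other product is the chain C6, N8, S2, still bearing the changed group on C6. It is drawn with a triple bond between C6 and N8, a formal plus charge on N8 and a formal minus charge on S2.

Electronic energy and the level B3LYP-D3(BJ)/def2-SVP hold for every barrier here; two barriers that lie 1.0 kcal/mol or less apart count as too close to call; each structure is the one optimised in the gas phase, and the solvent model is laid on it by a single point; the two barriers have one kind of zero: the reactant at its lowest located minimum.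

In the gas phase, the 4-chlorophenyl member has a barrier of 34.2 kcal/mol and the difluoromethyl member one of 39.0 kcal/mol: the two lie 4.8 kcal/mol apart, and the 4-chlorophenyl member has the lower barrier.

The barriers in a conductor-like polarizable continuum model of acetonitrile are 33.1 kcal/mol for the 4-chlorophenyl member and 39.5 kcal/mol for the difluoromethyl member: the two lie 6.4 kcal/mol apart, and the 4-chlorophenyl member has the lower barrier.

Between the gas phase and the conductor-like model of acetonitrile the two barriers move by -1.1 kcal/mol (the 4-chlorophenyl member) and +0.5 kcal/mol (the difluoromethyl member); with its sign, as the difluoromethyl member's barrier less the 4-chlorophenyl member's, the gap reads +4.8 kcal/mol and then +6.4 kcal/mol: a move of 1.6 kcal/mol.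

Across 189 counted pairs of 157 reactions in this class, the sizes of the moves have these medians: 1.1 kcal/mol for a barrier, 0.5 kcal/mol for a gap; for eight of ten gaps the move is 1.3 kcal/mol or less; the order that is called in the gas phase, in 73 pairs, stands in the conductor-like model of acetonitrile in 51, is turned round in none and is too close to call in 22; the count holds this pair too.

Should a further pair of this class come up, what the gap is in the gas phase serves as the estimate in the conductor-like model of acetonitrile, and 1.3 kcal/mol is what eight of ten keep within; against a gap's 0.5 kcal/mol, a barrier's own median move is 1.1 kcal/mol: twice as much or more; the 1.3 kcal/mol comes from the spread of the gaps' moves and holds nothing of the error of the continuum model.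

With 1.6 kcal/mol, the move of this pair's gap lies beyond the 1.3 kcal/mol that eight of ten keep; the order of the two holds, with the 4-chlorophenyl member the lower in the gas phase as in the conductor-like model of acetonitrile.

How often such an estimate holds was counted on some computed cases of the class; for further cases it may hold less often.

On the same geometries the more reliable ωB97M-V/def2-TZVP gives gas-phase barriers of 42.0 kcal/mol for the 4-chlorophenyl member and 47.8 kcal/mol for the difluoromethyl member.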